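`[H]/N=C(\C[CH2:4]C)[C:9](=O)[OH:2]`

The ring of atoms in which the bonds change has four members at the saddle point: C4, H4, O2 and C9. The reaction as drawn is `[H]/N=C(\C[CH2:4]C)[C:9](=O)[OH:2]>>[H]/N=C1\C[CH:4](C)[C:9]1=O.[OH2:2]`. A carbon-carbon bond forms, a hydrogen-oxygen bond forms, a carbon-hydrogen bond breaks and a carbon-oxygen bond breaks: this step and the other members of its class, steps that start from one molecule, taken from two public data sets and computed anew, share this pattern of bonds. The sorting looks at the changing bonds and at which of them share an atom, at nothing beyond in the molecule; the members hold up to 10 non-hydrogen atoms. The reactant is one open-chain molecule: a carboxylic acid whose alpha carbon is an imine carbon, with a hydrogen on the nitrogen and a propyl chain on that same carbon. Along the chain come a methylene carbon on the imine carbon, then C4, then a terminal methyl group. C4 is another methylene carbon, with two hydrogens, and H4 is one of them. C9 is the carboxyl carbon: it is bonded to the imine carbon, doubly bonded to the carbonyl oxygen and singly bonded to O2. O2 is the hydroxyl oxygen and bears one hydrogen of its own. C4-H4 breaks and C9-O2 breaks; C4-C9 forms and O2-H4 forms. The other product, `[OH2:2]`, is water, with O2 bearing the former H4 and its own hydrogen. New in the organic product, `[H]/N=C1\C[CH:4](C)[C:9]1=O`, is a four-membered carbocycle closed by C4-C9 and made up of C9, the imine carbon, the methylene carbon and C4. C4 now bears the methyl group, one hydrogen and C9, and C9 is now a ketone carbon between C4 and the imine carbon. Both barriers count from the minimum at the reactant end of the path, at B3LYP-D3(BJ)/def2-SVP, with geometries and harmonic frequencies of that level, as an ideal gas at 298.15 K and 1 atm; in this class one molecule passes through the saddle point. A Gibbs free energy of activation adds to the electronic barrier the changes in zero-point energy, thermal enthalpy and, times minus the temperature, entropy. This step's barrier goes from 87.3 kcal/mol in electronic energy to 82.8 kcal/mol in free energy: by -4.5 kcal/mol. Over 34 counted steps of the class: a median correction of -4.8 kcal/mol, -6.7 kcal/mol to -3.3 kcal/mol for four in five; this step's correction lies inside that range. To estimate a further step of this class, take 4.8 kcal/mol off its electronic barrier and expect to be within 1.9 kcal/mol, as for at least four in five counted steps. Here: 87.3 kcal/mol less 4.8 kcal/mol leaves 82.5 kcal/mol, against 82.8 kcal/mol computed: 0.3 kcal/mol apart, inside the margin.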